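`[CH2:1]=[S+:3][O-:2].FC(F)(F)[C:8]#[CH:7]>>FC(F)(F)[C:8]1=[CH:7][O:2][S:3][CH2:1]1`

`N#CC[C:1](CC#N)=[S+:3][O-:2].FC(F)(F)[C:8]#[CH:7]>>N#CC[C:1]1(CC#N)[S:3][O:2][CH:7]=[C:8]1C(F)(F)F`

As drawn, from left to right, either reaction is a 1,3-dipolar cycloaddition of a sulfine (a thiocarbonyl oxide) to an alkyne.

The single change between the two structures lies on C1 of the sulfine: the hydrogen member carries two hydrogen atoms there, and the cyanomethyl member carries two cyanomethyl groups. Each cyanomethyl group is attached to C1 through its methylene carbon, and that carbon bears the cyano group. In both sulfines, C1 is double-bonded to S3, which has a formal positive charge and a single bond to O2, which has a formal negative charge. The partner in both reactions is the same terminal alkyne, whose triple bond joins C7, bearing one hydrogen atom, to C8, bearing the trifluoromethyl group. Two bonds form: C1-C8 and O2-C7. C1-S3 drops to a single bond, and the triple bond C8-C7 becomes a double bond. S3-O2 is drawn as a single bond on both sides, and the products carry no formal charges. The changed group therefore sits directly on C1, an atom that gains a bond. Each product is a five-membered ring of C1, S3, O2, C7 and C8, with a double bond between C7 and C8. In the hydrogen member's product, C1 is a methylene carbon joined to S3 and C8; in the cyanomethyl member's product, C1 is joined to S3, C8 and both cyanomethyl groups.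

The energies at both levels rest on the geometries optimised at B3LYP-D3(BJ)/def2-SVP; a barrier means, for both members, the height above the separated molecules; every barrier below is an electronic energy in the gas phase; no lower barrier is named where the two lie within 1.0 kcal/mol.

The hydrogen member's barrier stands at 7.9 kcal/mol and the cyanomethyl member's at 7.9 kcal/mol at B3LYP-D3(BJ)/def2-SVP, alike to the tenth and so too close to call.

At B3LYP-D3(BJ)/def2-TZVP the barrier is 15.5 kcal/mol for the hydrogen member and 17.9 kcal/mol for the cyanomethyl member; the hydrogen member's is the lower by 2.4 kcal/mol.

Set against B3LYP-D3(BJ)/def2-SVP, B3LYP-D3(BJ)/def2-TZVP moves the hydrogen member's barrier by +7.6 kcal/mol and the cyanomethyl member's by +10.0 kcal/mol: the gap (the cyanomethyl member's barrier less the hydrogen member's) goes from 0.0 kcal/mol to +2.4 kcal/mol and so moves by 2.4 kcal/mol.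

With 562 pairs of 457 reactions of this class counted, a gap moves by 0.6 kcal/mol in the median where a barrier moves by 8.1 kcal/mol (sizes alone), and by 1.0 kcal/mol or less in eight pairs of ten; where the gap is called at B3LYP-D3(BJ)/def2-SVP, in 276 pairs, the order holds at B3LYP-D3(BJ)/def2-TZVP in 217, turns in none and is too close to call in 59; the count takes in this pair too.

When a further pair of the class is taken up, the gap at B3LYP-D3(BJ)/def2-TZVP is usually found within 1.0 kcal/mol of the gap at B3LYP-D3(BJ)/def2-SVP; against a gap's 0.6 kcal/mol, a barrier's own median move is 8.1 kcal/mol: twice as much or more; how true either level is lies outside these numbers.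

Here the gap moves by 2.4 kcal/mol, which is beyond the allowance of 1.0 kcal/mol; too close to call at B3LYP-D3(BJ)/def2-SVP, the pair's order is called at B3LYP-D3(BJ)/def2-TZVP: the hydrogen member has the lower barrier.

How often such an estimate holds was counted on some computed cases of the class; for further cases it may hold less often.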